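Read from the structures as drawn, the azide `C=C[N:5]=[N+:1]=[N-:6]` carries a vinyl group on N5, while N1 holds the formal positive charge and the terminal N6 the negative one. In the alkene `[CH2:9]=[CH:4]C(N)=O`, C4 bears the primary amide group and C9 is an unsubstituted methylene end. In the product `C=C[N:5]1[N:1]=[N:6][CH2:9][C@@H:4]1C(N)=O`, N5-C4 forms and N6-C9 forms, so a ring of five atoms closes with the amide group next to the vinyl-bearing nitrogen.

The forecaster reasoned that the pairing of N6 with C9 should ease the addition somewhat, but was probably mistaken, as the usual polar match pairs C9 with N5, the azide's nucleophilic end. It reasoned that the azide would have to bend and that the alkene would give up its conjugation with the amide group. The forecaster thought that conjugation between the vinyl group and the azide would also be given up, which should add to the climb, but that premise is probably mistaken, as the vinyl group stays conjugated with the lone pair on N5. For the reaction energy the forecaster argued that trading two pi bonds for two sigma bonds should release energy, and it expected the lost amide conjugation to temper that release.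

The convention comes before any energy: what follows is electronic energy at ωB97M-V/def2-TZVP on geometries from B3LYP-D3(BJ)/def2-SVP in the gas phase wherever nothing else is named, with each barrier counted from the separated molecules. For the saddle point with the amide carbonyl group s-trans to the reacting double bond, the calculation gives an 18.5 kcal/mol barrier in electronic energy above the separated molecules at ωB97M-V/def2-TZVP//B3LYP-D3(BJ)/def2-SVP in the gas phase. On the height of this step, the blind forecast of 22.0 kcal/mol for the barrier in electronic energy above the separated molecules at ωB97M-V/def2-TZVP//B3LYP-D3(BJ)/def2-SVP in the gas phase came out 3.5 kcal/mol too high. The two sides of the equation are separated by a reaction energy of -33.3 kcal/mol in electronic energy between the separate, relaxed molecules of the two sides at ωB97M-V/def2-TZVP//B3LYP-D3(BJ)/def2-SVP in the gas phase. The blind forecast of -28.0 kcal/mol for the reaction energy in electronic energy between the separate, relaxed molecules of the two sides at ωB97M-V/def2-TZVP//B3LYP-D3(BJ)/def2-SVP in the gas phase came out 5.3 kcal/mol too high.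

The same saddle point can be quoted in other kinds of energy. With vibrations included, going from electronic energy to electronic energy with zero-point energy at B3LYP-D3(BJ)/def2-SVP in the gas phase raises the barrier, counted from the separated molecules, by 1.3 kcal/mol. For the thermal correction, going from electronic energy to enthalpy at B3LYP-D3(BJ)/def2-SVP in the gas phase moves the barrier, counted from the separated molecules, by 0.6 kcal/mol, which counts as about the same. The free energy is a different matter: going from electronic energy to free energy (harmonic, 1 atm) at B3LYP-D3(BJ)/def2-SVP in the gas phase raises the barrier, counted from the separated molecules, by 13.6 kcal/mol. When the low modes are handled differently, going from electronic energy to free energy (low modes after Grimme, 1 atm) at B3LYP-D3(BJ)/def2-SVP in the gas phase raises the barrier, counted from the separated molecules, by 14.4 kcal/mol. The standard state of a free energy for a dissolved species is a fixed reference concentration of one mole per litre, in place of the reference pressure used for a gas. Referred to that concentration, the computed value is a 30.2 kcal/mol barrier in free energy (harmonic, 1 M) above the separated molecules at ωB97M-V/def2-TZVP//B3LYP-D3(BJ)/def2-SVP in the gas phase.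

There remains the question of where the count begins. The two partners can first form a complex, and from that zero the optimised structures yield a 21.6 kcal/mol barrier in electronic energy above the complex of the two partners at ωB97M-V/def2-TZVP//B3LYP-D3(BJ)/def2-SVP in the gas phase. In free energy the same zero leads to a 24.2 kcal/mol barrier in free energy (harmonic, 1 M) above the complex of the two partners at ωB97M-V/def2-TZVP//B3LYP-D3(BJ)/def2-SVP in the gas phase. At the level of the geometries, counted from the complex of the two partners the barrier in electronic energy at B3LYP-D3(BJ)/def2-SVP in the gas phase is 4.7 kcal/mol higher than counted from the separated molecules. One caution: in a basis of this size each partner borrows the other's basis functions once the two are close, which lowers the complex and the transition state by a few kcal/mol against the separated molecules (basis-set superposition).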